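As drawn, two groups sit on the reacting atoms: an ethyl group and a methyl group. The ethyl group belongs to `CC[C:4]1=[CH:9][CH:6]=[CH:8]C1`, a cyclopentadiene, and stands on C4, a ring carbon that carries no hydrogen. C4 is doubly bonded to C9, C9 is singly bonded to C6, and C6 is doubly bonded to C8; C9, C6 and C8 each carry one hydrogen and no other group. The remaining ring member is an unlabelled methylene carbon, joined to both C8 and C4, so it stands next to both ends of the conjugated unit. The ring holds five carbon atoms. The methyl group belongs to nitrosomethane, `C[N:3]=[O:5]`: it stands on N3, which is doubly bonded to O5, and O5 carries no further group.

Two bonds form: C4-N3 forms and C8-O5 forms. C9-C6 rises to a double bond. C4-C9 drops to a single bond, C6-C8 drops to a single bond, and N3-O5 drops to a single bond. The atoms C4, C9, C6, C8, O5 and N3 make up a ring of six atoms at the transition state, and the approach taken is exo.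

The product is `CC[C@@:4]12C[C@@H:8]([CH:6]=[CH:9]1)[O:5][N:3]2C`, a bridged bicycle. C4 and C8 are its bridgeheads, and three bridges link them: the methylene carbon, the unit of C9 and C6 with its double bond, and the unit of N3 and O5. The ethyl group ends up on the bridgehead C4, which is bonded directly to N3. The methyl group stays on N3, which now stands between C4 and O5. C8 keeps its hydrogen and is bonded to O5, and C6 and C9 keep one hydrogen each.

This reaction's class has a card, which rests on 54 reactions of our own computing; each is, as drawn, a hetero-Diels-Alder reaction of a diene with a heterodienophile, and has a path that joins its two ends; all of them are computed here along the path that takes the exo approach, form pairings other than those of a cyclopentadiene, a furan, butadiene or a 1-substituted open-chain diene with an aliphatic aldehyde, and have 7 to 10 non-hydrogen atoms in all. At ωB97M-V/def2-TZVP//B3LYP-D3(BJ)/def2-SVP in the gas phase, all energies are electronic; a barrier counts from the separated molecules. On the card the middle eight tenths of the barriers run from 19.9 kcal/mol to 29.4 kcal/mol, around a median of 22.3 kcal/mol. As an estimate for a member left out, the median of the others has a mean absolute error of 2.8 kcal/mol; for 52% of the members it lies within two kcal/mol. For this reaction the estimate, the median of the other members, is 22.3 kcal/mol. Its calculated barrier is 21.7 kcal/mol. Against the card's middle eight tenths this barrier lies inside the span. The estimate is 0.6 kcal/mol too high; this miss is smaller than the card's mean error, 2.8 kcal/mol. At the saddle point, C4-N3 measures 1.74 Å to 2.08 Å in eight of ten of the card's reactions, 1.95 Å by the card's estimate and 1.83 Å in the calculation; C8-O5 measures 2.00 Å to 2.30 Å in eight of ten of the card's reactions, 2.19 Å by the card's estimate and 2.28 Å in the calculation. As judged by how far its bonds have changed, the saddle point is central.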